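`[cH:2]1[c:7]([c:4]2c(ccc[cH:9]2)cc1)-[c:5]1[c:6]2[n:3]cccc2cc[c:10]1[O:1]C(N(CC)CC)=O`

Start with the groups beside the bond C5-C7, the single bond that ties a quinoline ring system to a naphthalene, with a diethyl carbamate held on C10 through O1: `[cH:2]1[c:7]([c:4]2c(ccc[cH:9]2)cc1)-[c:5]1[c:6]2[n:3]cccc2cc[c:10]1[O:1]C(N(CC)CC)=O`. That bond is the part that turns. Of the four atoms beside the axis, C10 bears a carbamate oxygen, C6 belongs to a fused ring, C4 belongs to a fused ring and C2 bears a hydrogen. What does the turn do? No bond forms or breaks: this is a biaryl-type turn through the plane. Which atoms meet on the way? Going through the plane brings C10 past C2 and C6 past C4. A second flat form, C10 beside C4, was left out. How was the path worked out? The neural network potential OrbMol v2 produced the energies and structures.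

The forecaster, working from the drawing alone, saw a crowded biaryl in which the quinoline carbon next to the ring fusion met the alpha carbon of the naphthalene. At rest, the forecaster reasoned, the ring systems ought to stand almost at right angles, because the contacts around the axis punished flatness, while weak attraction between the carbamate and the naphthalene face pulled the angle a little off the square. This passage looked like the kinder of the flat routes: O1 slid past the little H2, and H9 met the lone pair of N3 rather than another hydrogen, a contact far softer than the hydrogen-against-hydrogen meeting in a binaphthyl. The oxygen could lean away, the carbamate could rotate out of plane, and the rings could buckle and splay at C5 and C7. The main cost, in this view, lay in the oxygen-against-hydrogen contact and the in-plane bending of the fused frameworks. The forecaster therefore settled on a barrier near, or a little under, that of an unsubstituted binaphthyl.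

What came out of the calculation? The twist of one ring against the other moves from about 85° through 12° at the top of the barrier to about 85°. The forecast of 80° for the twist at the start was about 5° too narrow. Now look at the contacts. Where C10 passes C2, O1···H2 closes to 2.16 Å at the top of the barrier. At the top of the barrier, where C6 meets C4, N3···H9 is down to 2.13 Å. And the axis itself? At the top of the barrier C5-C7 is 1.51 Å; it is 1.49 Å in the starting form and 1.49 Å in the final form. The angle C5-C7-C2 is 120° in the starting form, 116° at the top of the barrier and 120° in the final form. The dihedral angle C10-C5-C7-C4 measures 166° at the top of the barrier. What stands behind these figures? The potential imitates ωB97M-V with def2-TZVPD. What does the turn cost you? Gas-phase electronic energy is meant, measured from the starting minimum. The passage carries a 36.4 kcal/mol barrier. The barrier is that of one initial conformer. For the barrier the guess came to 22.0 kcal/mol, 14.4 kcal/mol too low. And the end of the path? The end lies at 0.6 kcal/mol against the start, which counts as level.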